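Start with the drawing. The ring of `COC[C@:8]1(C)[CH2:1][C:5](=O)[O:7]1` has four members, and the compound is a lactone. C8 carries a methyl group and a methoxymethyl group and is bonded to the ring oxygen O7. C1 is a bare methylene that links C8 to the carbonyl carbon C5, and O7 closes the ring back onto C5. The ether oxygen of the side chain stands two bonds away from C8 and takes no part in the bonds that change.

In this step C1-C8 and O7-C5 break. C8-O7 rises to a double bond, and C1-C5 rises to a double bond. The ring falls apart into the ketone `COCC(C)=O` and ketene, `C=C=O`.

What should that cost? The forecaster reasoned that two sigma bonds would be traded for two pi bonds. It thought that C8 would end up as a comfortable ketone carbon, but it judged that the parent ketene would be a high-energy fragment with nothing on C1 to help it. It concluded that the overall balance should stay clearly uphill. For the saddle point, the forecaster argued that both ring bonds would have to stretch with only limited help from charge stabilisation. It expected that saddle point to lie above the products.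

Now for numbers: energies are given in electronic energy at ωB97M-V/def2-TZVP//B3LYP-D3(BJ)/def2-SVP in the gas phase, unless something else is named, and a barrier is counted from the reactant at its lowest located minimum. The two separate products stand at a reaction energy in electronic energy between the separate, relaxed molecules of the two sides at ωB97M-V/def2-TZVP//B3LYP-D3(BJ)/def2-SVP in the gas phase that comes to 30.1 kcal/mol. The blind forecast of 30.0 kcal/mol for the reaction energy in electronic energy between the separate, relaxed molecules of the two sides at ωB97M-V/def2-TZVP//B3LYP-D3(BJ)/def2-SVP in the gas phase lies 0.1 kcal/mol under the calculated value and counts as a hit.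

For the climb from the lactone to the saddle point, the calculation finds a barrier of 56.8 kcal/mol in electronic energy above the reactant at its lowest located minimum at ωB97M-V/def2-TZVP//B3LYP-D3(BJ)/def2-SVP in the gas phase. The blind forecast of 50.0 kcal/mol for the barrier in electronic energy above the reactant at its lowest located minimum at ωB97M-V/def2-TZVP//B3LYP-D3(BJ)/def2-SVP in the gas phase lies 6.8 kcal/mol under the calculated value.

That is the bare figure, and the same saddle point can be quoted in other kinds of energy. Next in line comes a barrier of 53.9 kcal/mol in electronic energy with zero-point energy above the reactant at its lowest located minimum at ωB97M-V/def2-TZVP//B3LYP-D3(BJ)/def2-SVP in the gas phase.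

The enthalpy of activation is the heat content of the saddle point minus that of the reactant, with vibrational energy and thermal motion counted in.

Here it comes out as a barrier of 54.2 kcal/mol in enthalpy above the reactant at its lowest located minimum at ωB97M-V/def2-TZVP//B3LYP-D3(BJ)/def2-SVP in the gas phase. Going on to free energy, the step shows a barrier of 53.6 kcal/mol in free energy (harmonic, 1 atm) above the reactant at its lowest located minimum at ωB97M-V/def2-TZVP//B3LYP-D3(BJ)/def2-SVP in the gas phase. With the low modes treated separately, the figure is a barrier of 53.5 kcal/mol in free energy (low modes after Grimme, 1 atm) above the reactant at its lowest located minimum at ωB97M-V/def2-TZVP//B3LYP-D3(BJ)/def2-SVP in the gas phase. The standard state comes last. The harmonic treatment there gives a barrier of 53.6 kcal/mol in free energy (harmonic, 1 M) above the reactant at its lowest located minimum at ωB97M-V/def2-TZVP//B3LYP-D3(BJ)/def2-SVP in the gas phase. The low-mode treatment gives a barrier of 53.5 kcal/mol in free energy (low modes after Grimme, 1 M) above the reactant at its lowest located minimum at ωB97M-V/def2-TZVP//B3LYP-D3(BJ)/def2-SVP in the gas phase.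

Now keep the geometries and change the method. The barrier in electronic energy above the reactant at its lowest located minimum in the gas phase, always with the saddle point and the minima on both sides as optimised at B3LYP-D3(BJ)/def2-SVP, comes to 52.9 kcal/mol at B3LYP-D3(BJ)/def2-SVP, 49.7 kcal/mol at B3LYP-D3(BJ)/def2-TZVP, 59.3 kcal/mol at M06-2X/6-31G(d), 58.2 kcal/mol at ωB97X-D/6-311+G(d,p) and 56.8 kcal/mol at ωB97M-V/def2-TZVP. Taken one at a time, going from B3LYP-D3(BJ)/def2-SVP to B3LYP-D3(BJ)/def2-TZVP//B3LYP-D3(BJ)/def2-SVP, in electronic energy in the gas phase, lowers the barrier, counted from the reactant at its lowest located minimum, by 3.1 kcal/mol. Then, going from B3LYP-D3(BJ)/def2-SVP to M06-2X/6-31G(d)//B3LYP-D3(BJ)/def2-SVP, in electronic energy in the gas phase, raises the barrier, counted from the reactant at its lowest located minimum, by 6.5 kcal/mol. Finally, going from B3LYP-D3(BJ)/def2-SVP to ωB97X-D/6-311+G(d,p)//B3LYP-D3(BJ)/def2-SVP, in electronic energy in the gas phase, raises the barrier, counted from the reactant at its lowest located minimum, by 5.3 kcal/mol.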